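Start with the groups that sit on the reacting atoms in `CCO[C:1](=[O:3])[N:5](C)[SiH3:9]>>CCO/[C:1]([O:3][SiH3:9])=[N:5]\C`. What does C1 carry on the left-hand side? It carries an ethoxy group, a double bond to O3 and a single bond to N5. And N5? That nitrogen has three neighbours: C1, a methyl group and a silyl group, whose silicon is Si9. Si9 carries three hydrogens, and as drawn it has N5 as its one other neighbour.

Now go to the right-hand side and make the same count. The ethoxy group stands on C1 and the methyl group stands on N5, exactly as before. What is different, then? The silyl group now stands on O3, and C1 is joined to N5 by the double bond. You can read the change as a walk along the chain N5, C1, O3: the silyl group starts on one end of that chain and finishes on the other, while the double bond passes from one side of C1 to the other.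

Count the bonds at each atom and you find a tidy result. C1 has four bonds on both sides, N5 has three, O3 has two and Si9 has four. No atom carries a formal charge in either drawing. Both sides hold the same atoms, so nothing enters and nothing leaves: one molecule becomes an isomer of itself.

How high is the pass between these two structures? No structure was relaxed in a solvent: each number there rests on single points at the gas-phase geometries and is set against the gas phase; energies are electronic, at B3LYP-D3(BJ)/def2-SVP, the barrier counted from the minimum at the reactant end of the path; 0.5 kcal/mol or less counts as about the same. The calculation gives the transfer of the silyl group from N5 to O3 a barrier of 19.4 kcal/mol in the gas phase. For acetonitrile, the conductor-like model raises the barrier by 0.2 kcal/mol; SMD lowers it by 0.3 kcal/mol: both count as about the same as in the gas phase. For toluene, the conductor-like model raises the barrier by 0.1 kcal/mol; SMD lowers it by 0.1 kcal/mol: both count as about the same as in the gas phase. In the conductor-like model the barrier comes out about the same in acetonitrile and in toluene: 0.1 kcal/mol apart. Four atoms carry the change, and the ethoxy and methyl groups stand outside it. Charges are IAO charges. The labelled atoms are the carbonyl carbon C1, its oxygen O3, the nitrogen N5 and the silicon Si9: Si9-O3 forms, Si9-N5 breaks, N5-C1 rises to a double bond and C1-O3 drops to a single bond. The labelled atoms bear about as much charge, whatever its sign, at the transition state as at the reactant end of the path. In every 100 steps computed alike whose labelled atoms bear about as much charge, signs aside, at the transition state, acetonitrile in the conductor-like model lowers the barrier in 48, raises it in 17 and leaves it about the same in 35: this step belongs to the 35 with about the same barrier; in SMD acetonitrile leaves this step's barrier about the same.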